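A: Every bond stays in place across this step, and start and end are drawn alike: `[C@@H:8]1([CH2:10][O:6][C@@H:7]([C@H:3]([C@@H:5]1[O:9]C(=O)c1cc(c(c(O)c1)O)O)[OH:4])[CH2:2]O)[OH:1]`.

B: The part that moves is the six-membered ring C3-C7-O6-C10-C8-C5, with O6 as its ring oxygen. Around it sit a hydroxyl O4 on C3, a hydroxymethyl through C2 on C7, a hydroxyl O1 on C8 and an aromatic ester through O9 on C5, while C10 carries only hydrogens. The motion is a tetrahydropyran ring passing out of its chair.

A: Where do the figures come from?

B: A neural network potential named OrbMol v2 provided both geometries and energies.

A: How do the ring's groups stand at the outset?

B: O4 on C3 is equatorial, C2 on C7 is equatorial, O1 on C8 is equatorial and O9 on C5 is equatorial in the starting chair.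

A: A forecast came first, made from the drawing and the motion alone. Tell it.

B: The forecaster took the starting chair as the best arrangement this ring could have, with O4 and O1 gauche to the ester oxygen O9 and a weak chain of hydrogen bonds running around the ring, perhaps extended by the hydroxymethyl oxygen. Leaving it, the forecaster reasoned, cost torsional strain, as bonds around C3, C5 and C8 had to pass through near-eclipsed geometries. The forecaster took O6 and the unsubstituted C10 for the softest part and pictured the flattening beginning there, with C7 and C10 moving around O6. At the transition state the forecaster pictured a half-chair or envelope, with the vicinal oxygens pushed towards eclipsing and the hydrogen-bond chain partly broken, and placed the barrier a little above that of plain tetrahydropyran. In the twist-boat the forecaster saw some groups turning pseudo-axial yet no severe syn-axial contacts, as C10 carried no substituent, and the ester swinging away with little part in the motion. The forecaster also allowed a hydroxyl on C3 or C8 a new hydrogen bond to O6 or the ester carbonyl, and the hydroxymethyl a turn towards a ring oxygen. That recovered energy led the forecaster to put the end above the chair by less than the bare ring pays.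

A: What path did the calculation trace?

B: The two minima are a chair and a twist-boat. The ring's puckering amplitude is 0.57 Å in the chair, 0.59 Å at the saddle point and 0.76 Å in the twist-boat.

A: What stands behind the method?

B: The potential aims to copy ωB97M-V/def2-TZVPD.

A: Now the energies.

B: Counting starts at the starting minimum, in gas-phase electronic energy. The path climbs to a saddle point 10.2 kcal/mol above the start. The path started from one starting conformer.

A: How did the forecast do on that climb?

B: On the barrier the forecaster gave 10.5 kcal/mol, which is 0.3 kcal/mol too high.

A: Where does the path end?

B: The end lies 6.6 kcal/mol above the start. That leaves 3.6 kcal/mol for the reverse step.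

A: And the forecast for the end?

B: The guess for the end minus the start, 5.5 kcal/mol, turned out 1.1 kcal/mol too low.

A: What lies past the twist-boat?

B: This is the first leg of a ring inversion; the way on to the other chair was not computed.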